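What changes in `CCC(=O)[C:6]1=[CH:7][CH:4]=[CH:8][C:1](C)(C)[S:5]1>>CCC(=O)[C:6](/[CH:7]=[CH:4]\[CH:8]=[C:1](C)C)=[S:5]`, and how high is the barrier for it?

The bond that has to break is S5-C1, and S5-C6, C4-C7 and C1-C8 each rise to a double bond between atoms that are already joined. The step drawn here, read from left to right, is a six-electron ring opening of a 2H-thiopyran, in which the bond from sulfur to the saturated ring carbon breaks, to an open-chain thiocarbonyl compound with a cis middle double bond.

Start with the reactant. Its six-membered ring runs S5, C6, C7, C4, C8, C1 and back to S5, and so holds one sulfur and five carbons. Double bonds join C7 to C6 and C8 to C4. C6 bears S5 and a propanoyl group, whose ketone carbon is bonded to C6 and to an ethyl group. C1 is the saturated ring carbon, with two methyl groups beside S5 and C8. C7, C4 and C8 each carry one hydrogen. In the same step, C7-C6 and C8-C4 each drop to a single bond. The product is an open chain: S5 is now a terminal sulfur, double-bonded to C6, and C1 bears its two methyl groups at the end of a new double bond to C8.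

On geometries from B3LYP-D3(BJ)/def2-SVP throughout: electronic energies in the gas phase, with barriers from the reactant at its lowest located minimum. 23.4 kcal/mol at B3LYP/def2-SVP, 23.8 kcal/mol at B3LYP-D3(BJ)/def2-SVP: this step's barrier moves by +0.4 kcal/mol between the two. In its class 290 steps are computed alike, median move +0.1 kcal/mol; between -0.1 kcal/mol and +0.5 kcal/mol fall eight of ten moves: this step lies inside that span. Little comes from the class's median move, +0.1 kcal/mol, so look to the allowance; on a next step computed alike the B3LYP/def2-SVP barrier and the class's median together estimate the barrier that B3LYP-D3(BJ)/def2-SVP would give, allowance 0.4 kcal/mol: it held in eight of ten or more of these steps. With no median added, this step's two barriers, 23.4 kcal/mol and 23.8 kcal/mol, are 0.4 kcal/mol apart; with the median added the sum reads 23.5 kcal/mol and misses by 0.3 kcal/mol: within the allowance. This step is one of the 290 steps counted. This step's barrier is better taken from ωB97M-V/def2-TZVP, which on the same geometries gives 31.5 kcal/mol.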